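Take `[Rh+2:5]<-1<-2<-3<-4(<-[cH]5[cH-]4[cH]1[cH]3[cH]52)(<-[n:3]1c(-c2[cH:4]ccc3ccccc23)nc(c(c1OCC(O)=O)C#N)C)[O:6]C(=[O:1])C(C)(C)C>>[Rh+2:5]<-1<-2<-3<-45(<-[O:6]=C(C(C)(C)C)[OH:1])(<-[n:3]6c(nc(c(c6OCC(=O)O)C#N)C)-c6c7ccccc7cc[c:4]65)<-[cH]5[cH-]1[cH]4[cH]2[cH]53` from the acid end. A carboxylic acid sits on a methylene group, and an ether oxygen links that group to a pyrimidine ring at the carbon beside N3. The next two ring carbons carry a nitrile and a methyl group. The ring carbon on the other side of N3 carries a naphthyl group, and C4, which holds H4, is the naphthyl carbon beside that link. From N3 the walk arrives at Rh5. As drawn, the step is a metalation of an aromatic carbon by rhodium, with the proton passed to a bound carboxylate. The ligands of Rh5 at the start include cyclopentadienyl and pivalate. At the start C4 is within reach of Rh5, a contact that is not drawn. As drawn, Rh5-C4 and H4-O1 form, and C4-H4 breaks, and the new ring through Rh5, C4 and N3 is five-membered. Behind both geometries and energies stands OrbMol v2, a neural network potential.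

The forecaster, given the drawing, the type of step and a note on the start but no number, took the cationic rhodium centre under its small, unsubstituted cyclopentadienyl ring to be electron-poor and strongly attracted to the arene. With N3 anchoring the substrate and C4 already in side-on contact, it reasoned that much of the cost of approach had been paid, leaving a modest barrier from this minimum. It saw the pivalate as a good internal base, whose oxygen O1 could swing toward H4 through a six-membered arrangement while O6 stayed on rhodium. The main costs, in its view, were turning the naphthyl group toward the plane of the pyrimidine against hydrogen strain and reorganising the carboxylate, while the nitrile kept the metal electrophilic by weakening N3 as a donor. For the product it pictured a strong Rh5-C4 bond in a five-membered metallacycle with neutral pivalic acid still held through O6, and, with no gain from entropy or dissociation in the gas-phase cation, it looked for only mild exothermicity. At the transition state it placed Rh5-C4 as nearly formed and C4-H4 as clearly stretched, with the proton roughly midway.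

OrbMol v2 approximates ωB97M-V/def2-TZVPD; a small network trained at that level on like steps corrected the electronic energies. The complex holds one positive charge in all, and the counterion was left out. Values are gas-phase electronic energy, measured from the starting minimum. The climb reaches a saddle point 7.2 kcal/mol above the start. The barrier belongs to one initial conformer. For the barrier the guess came to 9.0 kcal/mol, 1.8 kcal/mol too high. Opening the carboxylate chelate comes before this step and is not in the barrier. Zero-point energy is missing from the electronic energies, while a hydrogen moves in this step. Counted from the start, the final form is 15.4 kcal/mol lower. The product form faces a return barrier of 22.6 kcal/mol. For end minus start the forecast was -4.0 kcal/mol, 11.4 kcal/mol too high.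

Rh5-C4 is 2.20 Å in the transition state, against 2.52 Å in the reactant form and 2.01 Å in the product form. For Rh5-C4 in the transition state the forecast stood at 2.17 Å, 0.03 Å too short. C4-H4 goes from 1.08 Å in the reactant form to 1.27 Å in the transition structure. The forecast of 1.35 Å for C4-H4 in the transition state lay 0.08 Å too long. H4-O1 is 1.39 Å in the transition state and 0.98 Å in the product form. The angle C4-H4-O1 is 167° in the transition state. Of the bonds that stay in the drawing, Rh5-O6 is 2.03 Å in the reactant form, 2.06 Å at the transition state and 2.13 Å in the product form, and Rh5-N3 passes from 2.09 Å in the reactant form to 2.09 Å at the saddle point and to 2.07 Å in the product form.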